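Student: How high is the barrier for this step, and how far apart are the two reacting carbons at its transition state: `c12s[c:9](nc2cccc1)[C:3](=[CH2:4])c1c(C)cc(C)cc1.F[C:7](F)F>>c1c(C)ccc([C:3]([CH2:4][C:7](F)(F)F)[c:9]2nc3ccccc3s2)c1C`?

Tutor: On seeing these structures the forecaster thought of an electrophilic trifluoromethyl radical attacking the terminal methylene carbon C4. The forecaster reasoned that this attack would leave a tertiary radical on C3. The forecaster expected that radical to be delocalised into the benzothiazole ring attached through C9 and less so into the dimethylphenyl ring. It reasoned that the ortho methyl group should twist the aryl ring out of the alkene plane. The benzothiazole ring was expected to stay nearly coplanar and to carry much of the stabilisation.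

The forecaster argued that the step would trade a weak carbon-carbon pi bond for a strong sigma bond. It should gain the delocalisation as well and should be strongly exothermic. The forecaster judged the radical to be highly reactive. The forecaster expected the conjugated pi system to offer a high-lying donor orbital despite a somewhat reduced polar match. From all this the forecaster inferred a very early transition state. The forming C4-C7 bond should remain far from its finished length there. The forecaster reasoned that the barrier should include the loss of contact between the partners as the radical would move over C4. This loss should raise the barrier a little.

Now let us read the drawing itself. C3 carries the benzothiazole ring through C9 and also a dimethylphenyl ring, and C4 is the methylene end of the double bond. C7 is the carbon of the trifluoromethyl radical, and the new bond is C4-C7.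

The step is an attack of a carbon radical at the methylene end of a vinyl arene.

Now to the calculation. Geometries and energies rest on OrbMol v2, a neural network potential. For the energies, gas-phase electronic energy is meant, measured from the complex of the two partners.

Look at the bonds around C3. The substrate has C4-C3 at 1.33 Å at the path's reactant end and C3-C9 at 1.48 Å at the path's reactant end. Then come C4-C3 at 1.34 Å at the saddle and C3-C9 at 1.47 Å at the transition state. Next stand C4-C3 at 1.50 Å in the path's last minimum and C3-C9 at 1.40 Å at the path's product end. The new bond appears as C4-C7 at 1.51 Å in the path's last minimum.

Your second question concerns the distance between the reacting carbons. The computed saddle point has a C4-C7 distance of 2.60 Å in the transition structure. The forecast of 2.40 Å for C4-C7 lay 0.20 Å too short.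

Now the energy. The step comes with a reaction energy of -47.2 kcal/mol between the minima at either end. The calculation puts on this step a barrier of 1.6 kcal/mol. The blind guess of 3.0 kcal/mol for the barrier ended up 1.4 kcal/mol too high. One arrangement and conformer of the partners was followed, and a lower one may exist. The potential was trained to match ωB97M-V with def2-TZVPD.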